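In which ring of atoms do the bonds change in `O[CH-:3][NH+:9]=[CH2:7].C[CH2:2]C>>C[CH:2](C)[CH:3](O)[NH:9][CH3:7]`, what becomes of those bonds, and how far is the barrier of this step corrected? What changes in this step is this: a carbon-carbon bond forms, a carbon-hydrogen bond forms, a carbon-hydrogen bond breaks and a carbon-nitrogen double bond becomes a single bond; the class of this step holds steps that start from two molecules, taken from a public data set and computed anew, that share one pattern of such changes with it. Of a structure only the changing bonds, and which of them have an atom in common, decide on membership; 10 non-hydrogen atoms is the largest member's size.

The ring at the saddle point holds five atoms: C3, N9, C7, H2 and C2. One molecule is an open chain built on C3, N9 and C7. C3 bears a hydroxyl group and one hydrogen and carries a formal negative charge. N9 bears one hydrogen and a formal positive charge, and a double bond joins it to C7, a methylene end. The other molecule is propane, which carries no charge: C2 is its central carbon, flanked by two methyl groups, and H2 is one of the two hydrogens on C2.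

Two bonds form and one breaks. C2-H2 breaks, and C7-H2 forms in the same step, which places H2 on the methylene end. C3-C2 forms between the carbon with the hydroxyl group and the central carbon of propane. C7-N9 drops to a single bond. The product is one neutral molecule, with both formal charges gone: C7 is a methyl group on N9, N9 is a secondary amine nitrogen, and C3 bears an isopropyl group.

B3LYP-D3(BJ)/def2-SVP for energies, geometries and harmonic frequencies alike, ideal gases at 298.15 K and 1 atm each; in this class two molecules meet at the saddle point, and barriers count from the separated molecules. A free energy of activation holds more than the electronic barrier: the changes in zero-point energy and thermal enthalpy, and the entropy change times minus the temperature. A correction of +9.6 kcal/mol leads from this step's barrier of 26.7 kcal/mol in electronic energy to 36.3 kcal/mol in free energy. Two molecules become one unit at the saddle point, so free motion turns into vibration: the entropy term alone comes to +11.4 kcal/mol. 64 of this class's steps give a median correction of +9.7 kcal/mol; their middle four fifths span +8.0 kcal/mol to +11.4 kcal/mol; the step told here lies inside that range. Adding 9.7 kcal/mol to the electronic barrier of each of these steps gave the one in free energy to within 1.7 kcal/mol in at least four cases in five: the margin to keep. 26.7 kcal/mol plus 9.7 kcal/mol makes 36.4 kcal/mol; computed: 36.3 kcal/mol; the gap, 0.1 kcal/mol, lies inside the margin.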